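Look first at the ring of five atoms in which the bonds change. In `N#Cc1ccc([N:7]=[N+:6]=[N-:9])cc1.CS(=O)(=O)/[CH:1]=[CH:8]/C>>CS(=O)(=O)[C@@H:1]1[N:9]=[N:6][N:7](c2ccc(C#N)cc2)[C@H:8]1C`, that ring is made of N7, N6 and N9 of the azide and C1 and C8 of the alkene.

As drawn, from left to right, this step is a 1,3-dipolar cycloaddition of an azide to an alkene.

N7 carries the benzene ring with its cyano group, C1 carries the methylsulfonyl group, and C8 carries the methyl group. Two bonds form, N7-C8 and N9-C1. C8-C1 drops to a single bond, and so does N7-N6. The product is a five-membered ring holding all three nitrogens.

As a chemist planning this reaction, I want one number for how hard the step is. How high is the barrier? And how far does that number move when the kind of energy, the method or the solvent is changed, with the saddle point itself left alone?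

A number needs its terms stated before it can be used. What follows is electronic energy at ωB97M-V/def2-TZVP on geometries from B3LYP-D3(BJ)/def2-SVP in the gas phase, with each barrier counted from the separated molecules, wherever nothing else is named. On those terms the step has a barrier of 17.8 kcal/mol above the separated molecules, in electronic energy at ωB97M-V/def2-TZVP//B3LYP-D3(BJ)/def2-SVP in the gas phase.

Now the kind of energy. Zero-point energy is the first correction, and the step then shows a barrier of 18.8 kcal/mol above the separated molecules, in electronic energy with zero-point energy at ωB97M-V/def2-TZVP//B3LYP-D3(BJ)/def2-SVP in the gas phase. Enthalpy comes next, with a barrier of 18.3 kcal/mol above the separated molecules, in enthalpy at ωB97M-V/def2-TZVP//B3LYP-D3(BJ)/def2-SVP in the gas phase. Moving on to free energy, the step has a barrier of 32.0 kcal/mol above the separated molecules, in free energy (harmonic, 1 atm) at ωB97M-V/def2-TZVP//B3LYP-D3(BJ)/def2-SVP in the gas phase. Handling the low modes by Grimme's scheme gives a barrier of 33.3 kcal/mol above the separated molecules, in free energy (low modes after Grimme, 1 atm) at ωB97M-V/def2-TZVP//B3LYP-D3(BJ)/def2-SVP in the gas phase.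

The standard state is the agreed reference concentration at which each dissolved molecule is taken to be present when its free energy is quoted.

Changing the standard state gives a barrier of 30.1 kcal/mol above the separated molecules, in free energy (harmonic, 1 M) at ωB97M-V/def2-TZVP//B3LYP-D3(BJ)/def2-SVP in the gas phase. The same change with Grimme's scheme gives a barrier of 31.4 kcal/mol above the separated molecules, in free energy (low modes after Grimme, 1 M) at ωB97M-V/def2-TZVP//B3LYP-D3(BJ)/def2-SVP in the gas phase.

Next comes the method. Level after level on the same structures (the saddle point and the minima on both sides, from B3LYP-D3(BJ)/def2-SVP), the barrier in electronic energy above the separated molecules in the gas phase reads 10.6 kcal/mol at B3LYP-D3(BJ)/def2-SVP, 16.0 kcal/mol at M06-2X/6-311+G(d,p), 20.9 kcal/mol at M06-2X/def2-TZVP, 11.0 kcal/mol at PBE0-D3(BJ)/def2-SVP and 17.8 kcal/mol at ωB97M-V/def2-TZVP. Taking the level that made the geometries as the starting point, from B3LYP-D3(BJ)/def2-SVP to M06-2X/6-311+G(d,p)//B3LYP-D3(BJ)/def2-SVP the barrier, counted from the separated molecules, rises by 5.4 kcal/mol; both barriers are in electronic energy in the gas phase. A second comparison of the same sort runs like this: from B3LYP-D3(BJ)/def2-SVP to M06-2X/def2-TZVP//B3LYP-D3(BJ)/def2-SVP the barrier, counted from the separated molecules, rises by 10.3 kcal/mol; both barriers are in electronic energy in the gas phase. A third one covers the remaining functional of the same basis set: from B3LYP-D3(BJ)/def2-SVP to PBE0-D3(BJ)/def2-SVP//B3LYP-D3(BJ)/def2-SVP the barrier, counted from the separated molecules, moves by 0.4 kcal/mol: the two values count as about the same; both barriers are in electronic energy in the gas phase.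

Solvent comes last, with two continuum models for each of two solvents. Going from the gas phase to a conductor-like polarizable continuum model of acetonitrile at B3LYP-D3(BJ)/def2-SVP, in electronic energy, raises the barrier, counted from the separated molecules, by 3.3 kcal/mol, and going from the gas phase to the SMD (solvation model based on density) continuum model of acetonitrile at B3LYP-D3(BJ)/def2-SVP, in electronic energy, raises the barrier, counted from the separated molecules, by 1.9 kcal/mol. For the other solvent, going from the gas phase to a conductor-like polarizable continuum model of toluene at B3LYP-D3(BJ)/def2-SVP, in electronic energy, raises the barrier, counted from the separated molecules, by 1.8 kcal/mol, and going from the gas phase to the SMD (solvation model based on density) continuum model of toluene at B3LYP-D3(BJ)/def2-SVP, in electronic energy, moves the barrier, counted from the separated molecules, by 0.6 kcal/mol: the two values count as about the same.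

The path ends at the ring product. The step has a -21.6 kcal/mol reaction energy between the minima at the two ends of the path, in electronic energy at B3LYP-D3(BJ)/def2-SVP in the gas phase. The path closes with a -25.4 kcal/mol reaction energy between the minima at the two ends of the path, in electronic energy at ωB97M-V/def2-TZVP//B3LYP-D3(BJ)/def2-SVP in the gas phase.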